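To the forecaster, the first thing to see in the structures was a five-membered ring holding two neighbouring carbonyl carbons. The reaction as drawn is `c1ccc([C:1]2=[C:4](C3CC3)[C:5](=[O:7])[C:10](=[O:8])[O:3]2)cc1>>[O+:8]#[C-:10].c1ccc([C:1](=[O:3])[C:4](C2CC2)=[C:5]=[O:7])cc1`. As drawn, from left to right, this step is a loss of carbon monoxide from a furan-2,3-dione to an alpha-oxoketene.

Read off the drawing, the ring runs through O3, C1, C4, C5 and C10 and back to O3. C1 bears the phenyl group and is joined to C4 by a double bond, C4 bears the cyclopropyl group, and C5 and C10 carry the carbonyl oxygens O7 and O8. Both bonds that break, O3-C10 and C10-C5, end at C10, so that carbon leaves with O8 as carbon monoxide. In the fragment that stays, O3-C1 rises to a double bond, C5-C4 rises to a double bond and C4-C1 drops to a single bond, and C5 ends up as the ketene carbon bound to O7; in the fragment that leaves, C10-O8 rises to a triple bond.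

The forecaster reasoned that two strong sigma bonds must loosen on the way to the saddle point. The entropic gain from releasing a small gas molecule was thought to pay back only part of that cost at the transition state. The phenyl group should stabilise the growing benzoyl carbonyl, and the cyclopropyl group should act as a mild donor into the developing ketene. Both were expected to lower the barrier somewhat.

The forecaster expected O3-C10 to lead. It reasoned that oxygen would carry the charge better and that the oxygen set free would be well stabilised as it became the benzoyl carbonyl. C10-C5 would lag but should also be stretched, since the departing carbon monoxide would need to be nearly free of both partners at the saddle point. The forecaster judged both bonds to be only moderately elongated yet already weakened. It concluded that the saddle point would sit roughly midway, with a central transition state.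

The height of the climb comes first. Barriers are counted from the reactant at its lowest located minimum; unless something else is named they are given in free energy (harmonic, 1 M), in the gas phase, at B3LYP-D3(BJ)/def2-TZVP//B3LYP-D3(BJ)/def2-SVP. The path to the saddle point amounts to a barrier in free energy (harmonic, 1 M) above the reactant at its lowest located minimum at B3LYP-D3(BJ)/def2-TZVP//B3LYP-D3(BJ)/def2-SVP in the gas phase that comes to 27.3 kcal/mol. The blind forecast of 28.0 kcal/mol for the barrier in free energy (harmonic, 1 M) above the reactant at its lowest located minimum at B3LYP-D3(BJ)/def2-TZVP//B3LYP-D3(BJ)/def2-SVP in the gas phase lies 0.7 kcal/mol over the calculated value and counts as a hit. Between reactant and products the calculation places a reaction energy of 3.7 kcal/mol in free energy (harmonic, 1 M) between the separate, relaxed molecules of the two sides at B3LYP-D3(BJ)/def2-TZVP//B3LYP-D3(BJ)/def2-SVP in the gas phase.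

The geometry comes next, beginning with the carbon-oxygen bond at C10. The optimised structures have an O3-C10 distance of 1.38 Å at the reactant end of the path and an O3-C10 distance of 2.10 Å at the transition state. The forecast of 2.05 Å for O3-C10 is 0.05 Å shorter than the calculated value and counts as a hit. For the carbon-carbon bond at the same atom, the computed structures give a C10-C5 distance of 1.55 Å at the reactant end of the path and a C10-C5 distance of 2.14 Å at the transition state. The forecast of 1.80 Å for C10-C5 is 0.34 Å shorter than the calculated value.

The motion that crosses the saddle point can be read from its vibration. The transition state carries a single imaginary frequency of 206i cm-1. Of the stretching of the two breaking bonds in the imaginary mode, O3-C10 makes up 37%; of the stretching of the two breaking bonds in the imaginary mode, C10-C5 makes up 63%.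

How far each bond has travelled needs a measure: the charges are IAO charges and the bond orders are of Wiberg's kind, in the IAO basis, at B3LYP-D3(BJ)/def2-SVP. The two breaking bonds appear as O3-C10 with a bond order of 0.22 at the transition state and C10-C5 with a bond order of 0.31. The ring skeleton has O3-C1 with a bond order of 1.59, C5-C4 with a bond order of 1.44 and C4-C1 with a bond order of 1.16. The two carbonyl units have C10-O8 with a bond order of 2.40 and C5-O7 with a bond order of 1.95.

The atoms at the breaking bonds also carry charge. The ring oxygen has -0.32 e on O3 at the reactant end of the path and -0.41 e on O3 at the transition state. The departing carbon has 0.47 e on C10 at the reactant end of the path and 0.25 e on C10 at the transition state. The ketene carbon has 0.28 e on C5 at the reactant end of the path and 0.42 e on C5 at the transition state.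

Progress along the path can then be stated bond by bond: O3-C10 stands at 78% of its change in bond order, and C10-C5 stands at 65% of its change in bond order. The two breaking bonds have made 72% of their change in bond order on average, and the calculation assigns a synchronicity of 0.91 at the transition state. As to the place of the saddle point on the path, the blind forecast that the transition state would be central does not hold: the transition state is late.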